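Exam question: which bonds change in the step `C/[N:5]=[C:4](\C)[CH-:1][N+:6]#[C:9]c1ccccc1>>C[n:5]1[c:4](C)[cH:1][n:6][c:9]1-c1ccccc1`, and how high is its barrier? As drawn, from left to right, this step is a ring closure of a C-imidoyl nitrile ylide to an imidazole. The one bond to be made is C9-N5, and no bond has to be broken. The reactant is an open chain with a formal negative charge on C1 and a formal positive charge on the neighbouring N6. N5 bears a methyl group and is drawn double to C4. C4 bears a second methyl group and is joined to C1, which bears one hydrogen. N6 is drawn triple to C9, and C9 bears a phenyl group. The new bond C9-N5 closes a five-membered ring of N5, C4, C1, N6 and C9. C4-N5 drops to a single bond. C1-C4 rises to a double bond. C9-N6 is drawn triple in the reactant and double in the product. The product is an imidazole with no formal charges, in which N5 is joined to three carbons: its methyl carbon, C4 and C9. Every structure stays as optimised in the gas phase; a solvent model changes the energy alone; one level serves throughout, B3LYP-D3(BJ)/def2-SVP, and the energies are electronic; each barrier stands above the reactant at its lowest located minimum. This step's barrier is 1.2 kcal/mol in the gas phase and 2.3 kcal/mol in a conductor-like polarizable continuum model of toluene; the shift with the change of medium is +1.1 kcal/mol. Taking the 64 counted steps of the class together, the median of the shifts is +0.5 kcal/mol, and +0.2 kcal/mol to +0.8 kcal/mol is the span of eight in ten; this step, itself counted, lies above that span. For a further step that belongs to this class, the barrier in the gas phase plus 0.5 kcal/mol serves as the estimate of the one in the conductor-like model of toluene, the margin being 0.3 kcal/mol (so far does the span reach from its median); that margin is on the change of medium alone; the margin of this class is larger than half of its median shift (0.3 kcal/mol against 0.5 kcal/mol): in eight of ten counted steps the barrier shifts the same way, by +0.2 kcal/mol at one end and +0.8 kcal/mol at the other. Worked through for this step, 1.2 kcal/mol plus 0.5 kcal/mol equals 1.7 kcal/mol; in the conductor-like model of toluene the calculation finds 2.3 kcal/mol; the two lie 0.6 kcal/mol apart, outside the margin; with nothing added the gap would be 1.1 kcal/mol.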